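`Cl/[CH:5]=[CH:9]/[CH:8]=[CH2:1].O=C1C=CC(=O)[CH:2]=[C:3]1Cl`

Student: How far does the barrier of this cycloaddition differ from one level of theory to another?

Tutor: Begin with the ring of atoms in which the bonds change. At the saddle point the reacting atoms C1, C8, C9, C5, C2 and C3 form a ring of six atoms, and the approach is exo. The diene `Cl/[CH:5]=[CH:9]/[CH:8]=[CH2:1]` brings C1, C8, C9 and C5; its chlorine stands on C5. The quinone `O=C1C=CC(=O)[CH:2]=[C:3]1Cl` brings C2 and C3, and its chlorine stands on C3. Two bonds form: C1-C3 is a new bond, and C5-C2 is a new bond. Inside the diene, C8-C9 rises to a double bond, while C1-C8 drops to a single bond and C9-C5 drops to a single bond. In the quinone, C3-C2 drops to a single bond. What comes out is `O=C1C=CC(=O)[C@@H:2]2[C@@H:5](Cl)[CH:9]=[CH:8][CH2:1][C@:3]12Cl`, in which a new six-membered carbon ring is fused to the old one.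

The saddle point and the minima on both sides were optimised at B3LYP-D3(BJ)/def2-SVP; every other level is a single point on those geometries. What does each level give for the barrier? What does each give for the reaction energy? And by how much does each differ from the geometry's own level?

A convention is needed before any energy: barriers are counted from the separated molecules; unless something else is named they are given in electronic energy, in the gas phase, at B3LYP-D3(BJ)/def2-SVP. The geometry's own level yields a barrier of 12.4 kcal/mol in electronic energy above the separated molecules at B3LYP-D3(BJ)/def2-SVP in the gas phase. Leaving the dispersion term out, one finds a barrier of 26.1 kcal/mol in electronic energy above the separated molecules at B3LYP/def2-SVP//B3LYP-D3(BJ)/def2-SVP in the gas phase. With the other basis set, the result is a barrier of 16.8 kcal/mol in electronic energy above the separated molecules at B3LYP-D3(BJ)/def2-TZVP//B3LYP-D3(BJ)/def2-SVP in the gas phase. Next comes a barrier of 15.4 kcal/mol in electronic energy above the separated molecules at M06-2X/6-311+G(d,p)//B3LYP-D3(BJ)/def2-SVP in the gas phase. The remaining single point has a barrier of 22.2 kcal/mol in electronic energy above the separated molecules at ωB97X-D/def2-TZVP//B3LYP-D3(BJ)/def2-SVP in the gas phase.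

Now the reaction energies, in the same order. The calculation finds a -42.1 kcal/mol reaction energy in electronic energy between the separate, relaxed molecules of the two sides at B3LYP-D3(BJ)/def2-SVP in the gas phase. Then there is a -29.5 kcal/mol reaction energy in electronic energy between the separate, relaxed molecules of the two sides at B3LYP/def2-SVP//B3LYP-D3(BJ)/def2-SVP in the gas phase. Third stands a -32.9 kcal/mol reaction energy in electronic energy between the separate, relaxed molecules of the two sides at B3LYP-D3(BJ)/def2-TZVP//B3LYP-D3(BJ)/def2-SVP in the gas phase. The fourth value is a -45.1 kcal/mol reaction energy in electronic energy between the separate, relaxed molecules of the two sides at M06-2X/6-311+G(d,p)//B3LYP-D3(BJ)/def2-SVP in the gas phase. The fifth is a -39.8 kcal/mol reaction energy in electronic energy between the separate, relaxed molecules of the two sides at ωB97X-D/def2-TZVP//B3LYP-D3(BJ)/def2-SVP in the gas phase.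

Only now the shifts. As for dispersion, at B3LYP-D3(BJ)/def2-SVP, in electronic energy, the D3(BJ) dispersion term lowers the barrier, counted from the separated molecules, by 13.7 kcal/mol. Set against B3LYP-D3(BJ)/def2-SVP, B3LYP-D3(BJ)/def2-TZVP//B3LYP-D3(BJ)/def2-SVP raises the barrier, counted from the separated molecules, by 4.5 kcal/mol, both in electronic energy in the gas phase. Set against B3LYP-D3(BJ)/def2-SVP, M06-2X/6-311+G(d,p)//B3LYP-D3(BJ)/def2-SVP raises the barrier, counted from the separated molecules, by 3.1 kcal/mol, both in electronic energy in the gas phase. Set against B3LYP-D3(BJ)/def2-SVP, ωB97X-D/def2-TZVP//B3LYP-D3(BJ)/def2-SVP raises the barrier, counted from the separated molecules, by 9.8 kcal/mol, both in electronic energy in the gas phase.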